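In `CC(=O)OC[C:1]1=[CH:9][C@H:5](C)[N:4]=[N:7][CH2:6]1>>CC(=O)OC[C:1](/[CH:9]=[CH:5]\C)=[CH2:6].[N:4]#[N:7]` the bonds that have to go are C5-N4 and C6-N7. These are the only two links between the nitrogen pair and the carbon frame. Cut both, and N4 and N7 leave as `N#N`, while the remaining carbons stay joined as `C=C(/C=C\C)COC(C)=O`. One molecule goes in and two come out. No bond has to form between atoms that stand apart in `CC(=O)OCC1=C[C@H](C)N=NC1`.

Walk round the ring of `CC(=O)OC[C:1]1=[CH:9][C@H:5](C)[N:4]=[N:7][CH2:6]1`: it has six atoms, in the order C1, C9, C5, N4, N7, C6. C1 carries the acetoxymethyl side chain and is double-bonded to C9. C9 bears one hydrogen. C5 is the stereocentre, with a methyl group and a hydrogen on it, and it is bonded to N4. N4 is double-bonded to N7. N7 is bonded to C6, a methylene carbon that is bonded back to C1.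

Once the two carbon-nitrogen bonds are gone, the valences have to balance. N7-N4 rises to a triple bond. On the carbon side, C5-C9 rises to a double bond and C1-C6 rises to a double bond. C9-C1 drops to a single bond. So the one carbon-carbon double bond of the ring gives way to two, and C6, C1, C9 and C5 end up as a chain of four carbons with alternating double bonds. The side chain stays on C1, and none of the bonds of its ester group changes. The methyl group stays on C5, which in the product is no stereocentre. The C5-C9 double bond is drawn with C1 and the methyl group on the same side.

How high is the barrier to this loss of nitrogen?

No structure was relaxed in a solvent: each number there rests on single points at the gas-phase geometries and is set against the gas phase; energies are electronic, at B3LYP-D3(BJ)/def2-SVP, the barrier counted from the minimum at the reactant end of the path; 0.5 kcal/mol or less counts as about the same. The calculation finds a barrier of 12.5 kcal/mol in the gas phase for this step. The conductor-like model raises the barrier by 2.4 kcal/mol in acetonitrile and raises it by 1.3 kcal/mol in toluene. SMD raises the barrier by 3.0 kcal/mol in acetonitrile and raises it by 1.6 kcal/mol in toluene. Between the conductor-like model and SMD the barrier differs most for acetonitrile: by 0.6 kcal/mol, SMD's being the higher. Charges are IAO charges. The labelled atoms are the six ring atoms of `CC(=O)OC[C:1]1=[CH:9][C@H:5](C)[N:4]=[N:7][CH2:6]1` as drawn, C1, C9, C5, N4, N7 and C6, and at them C5-N4 and C6-N7 break, while N7-N4, C5-C9 and C1-C6 gain bond order and C9-C1 drops to a single bond. The labelled atoms bear about as much charge, whatever its sign, at the transition state as at the reactant end of the path. Of every 100 steps computed alike whose labelled atoms bear about as much charge, signs aside, at the transition state, acetonitrile in the conductor-like model lowers the barrier in 51, leaves it about the same in 33 and raises it in 16: this step is one of the 16 with the higher barrier; in SMD acetonitrile raises this step's barrier.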